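`C[C@:7]12C[C@H](Sc3ccccc3)[C@H:6]([N:2]=[N:3]1)[N:9]=[N:1]2`

The methyl group sits on C7, a bridgehead carbon that also carries a methylene group and the two ring nitrogens N1 and N3. The other bridgehead, C6, bears one hydrogen and the nitrogens N2 and N9, and its third ring neighbour is the carbon with the phenylthio group. The phenylthio group thus stands next to C6, and the methylene group links its carbon to C7. Three bridges of two atoms each join the bridgeheads: N2-N3, N1-N9 and the two-carbon bridge. Both nitrogen bridges are drawn with a double bond. The step as drawn is `C[C@:7]12C[C@H](Sc3ccccc3)[C@H:6]([N:2]=[N:3]1)[N:9]=[N:1]2>>C[C:7]1=[N:3][N:2]=[CH:6][C@@H](Sc2ccccc2)C1.[N:9]#[N:1]`. As drawn, from left to right, this step is a retro-Diels-Alder loss of dinitrogen from the bicyclic adduct of an azine and an alkene.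

From the drawing, C7-N1 and N9-C6 break, and the N1-N9 unit leaves as dinitrogen. N1-N9 rises to a triple bond. C7-N3 rises to a double bond, C6-N2 rises to a double bond, and N2-N3 drops to a single bond. What remains is a six-membered ring with the methyl group on C7 and the phenylthio group on its original carbon.

The saddle point and the minima on both sides were optimised at B3LYP-D3(BJ)/def2-SVP in gas phase, and every other level here is a single point on those geometries. What does each change of level do to the barrier, and how high is the barrier at each level? Unless something else is named, an energy here is an electronic energy at B3LYP-D3(BJ)/def2-SVP in the gas phase, and a barrier is counted from the reactant at its lowest located minimum.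

The dispersion term comes first. At B3LYP-D3(BJ)/def2-SVP, in electronic energy, the D3(BJ) dispersion term moves the barrier, counted from the reactant at its lowest located minimum, by 0.0 kcal/mol, which counts as about the same. The second shift belongs to a change of both functional and basis set. Set against B3LYP-D3(BJ)/def2-SVP, M06-2X/6-31G(d)//B3LYP-D3(BJ)/def2-SVP raises the barrier, counted from the reactant at its lowest located minimum, by 2.6 kcal/mol, both in electronic energy in the gas phase.

Now the barriers themselves, beginning from the geometry's own level and keeping the same order. The calculation assigns the loss of dinitrogen from `C[C@]12C[C@H](Sc3ccccc3)[C@H](N=N1)N=N2` a barrier of 8.4 kcal/mol in electronic energy above the reactant at its lowest located minimum at B3LYP-D3(BJ)/def2-SVP in the gas phase. Next comes a barrier of 8.4 kcal/mol in electronic energy above the reactant at its lowest located minimum at B3LYP/def2-SVP//B3LYP-D3(BJ)/def2-SVP in the gas phase. The third figure for this saddle point is a barrier of 11.0 kcal/mol in electronic energy above the reactant at its lowest located minimum at M06-2X/6-31G(d)//B3LYP-D3(BJ)/def2-SVP in the gas phase.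

What energy separates the two ends of the step, the bicyclic reactant on one side and `CC1=NN=C[C@@H](Sc2ccccc2)C1` with dinitrogen on the other? The optimised structures of both sides give a -35.2 kcal/mol reaction energy in electronic energy between the separate, relaxed molecules of the two sides at B3LYP-D3(BJ)/def2-SVP in the gas phase. Next comes a -38.3 kcal/mol reaction energy in electronic energy between the separate, relaxed molecules of the two sides at B3LYP/def2-SVP//B3LYP-D3(BJ)/def2-SVP in the gas phase. The third figure for the step is a -34.6 kcal/mol reaction energy in electronic energy between the separate, relaxed molecules of the two sides at M06-2X/6-31G(d)//B3LYP-D3(BJ)/def2-SVP in the gas phase.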